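The bonds that have to be made and broken in `O=[S:6]1(=O)[CH2:9][CH:1]=[C:5](c2ccc(Br)cc2)[CH2:3]1>>O=[S:6]=O.Brc1ccc([C:5]([CH:1]=[CH2:9])=[CH2:3])cc1` all lie within one ring, and the atom labels name them. The step drawn here, read from left to right, is a cheletropic loss of sulfur dioxide from a 3-sulfolene to a diene.

Two bonds have to break: C9-S6 and C3-S6. Each joins the sulfur atom S6 to a ring methylene carbon. No pair of atoms that is unbonded in the reactant becomes bonded in the products. The other changes lie along the carbon chain C9, C1, C5, C3. C1-C5 is the one carbon-carbon double bond drawn in the reactant, and it drops to a single bond. C9-C1 rises to a double bond, and C5-C3 rises to a double bond.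

The reactant is a five-membered cyclic sulfone. Going round its ring from sulfur, the atoms are S6, C9, C1, C5 and C3, and C3 closes back onto S6. S6 carries two oxo oxygens, and both stay on sulfur in the sulfur dioxide `O=S=O`. C9 and C3 are methylene carbons with two hydrogens each, and each ends as a terminal methylene of the diene `[CH2:9]=[CH:1][C:5](=[CH2:3])c1ccc(Br)cc1`. C1 carries one hydrogen. C5 carries the aryl group, a phenyl ring with a bromine atom para to its point of attachment. No bond of that aryl group changes in the step, and no hydrogen moves: each carbon of the chain keeps the hydrogens that it has in the reactant.

The two carbons bonded to sulfur differ in their neighbours as drawn. C9 is bonded to C1, which bears hydrogen, and C3 is bonded to C5, which bears the aryl group. In the diene, C5 and C1 are the inner carbons of the chain, and the aryl group stands on C5. One molecule goes in and two come out. Read from the drawn structures, then, the ring gives up S6 with its two oxygens, and C9, C1, C5 and C3 remain as the open chain of the diene, with the aryl group on C5.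

How far a bond has come means the share that it has made of its change in Wiberg bond order between the path's two ends; energies are electronic, at B3LYP-D3(BJ)/def2-SVP, in the gas phase, counted from the minimum at the reactant end of the path. The step has a barrier of 20.0 kcal/mol and a reaction energy of +1.1 kcal/mol. At the saddle point C9-S6 measures 2.44 Å (bond order 0.28) and C3-S6 measures 2.16 Å (bond order 0.44). There the two breaking bonds have come 53% of their way on the mean; in its class, 408 steps computed alike, the median is 54% and eight of ten lie between 50% and 58%: this step lies inside that span. Halved at the median of their reaction energies, +1.1 kcal/mol, these steps show a median of 54% at the saddle points of the half with the lower reaction energies and of 55% in the other half: within a point of each other: in this class the two halves do not part; this step is of the half with the lower reaction energies. Its class beside two others computed alike, in the order of their median reaction energies; each gives that median and the median of how far the bonds have come at the saddle points: 120 steps of the kind an epoxidation of an alkene by a peracid (the Prilezhaev reaction): -52.6 kcal/mol, 28%; 2,117 steps of the kind a Claisen-type [3,3]-sigmatropic rearrangement of an allyl vinyl or allyl aryl ether, sulfide or amine: -16.3 kcal/mol, 44%; this step's own class, 408 steps: +1.1 kcal/mol, 54%. Eight of ten or more of the steps of this step's class keep within 4 points of its median; allow for as much on a next step of the class. B3LYP-D3(BJ)/def2-SVP puts this step's barrier too low: on the same geometries ωB97M-V/def2-TZVP gives 33.7 kcal/mol. For steps of this kind ωB97M-V/def2-TZVP puts the reaction energy about 13 kcal/mol higher than B3LYP-D3(BJ)/def2-SVP does, which would make it about +14 kcal/mol for this step. At ωB97M-V/def2-TZVP the median reaction energy for this step's class would be about +14 kcal/mol in place of +1.1 kcal/mol.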